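I read the drawing first: `FC(F)(F)[C:2]1=[C:3](C(F)(F)F)[C@@:5]2(C3CC3)O[C@@H:1]1[CH:7]=[CH:8]2`. C1 and C5 are the two bridgeheads. Three bridges link them: the ring oxygen, C2-C3 and C7-C8. C5 carries the cyclopropyl group. C1 carries a hydrogen. C2 and C3 are joined by a double bond, and each bears a trifluoromethyl group. C7 and C8 are joined by a double bond too, and each bears a hydrogen. The oxygen bridge stays in both paths, so the fork lies between the two carbon bridges.

I take one bridge away: `FC(F)(F)[C:2]1=[C:3](C(F)(F)F)[C@@:5]2(C3CC3)O[C@@H:1]1[CH:7]=[CH:8]2>>FC(F)(F)[C:2]#[C:3]C(F)(F)F.C1CC1[c:5]1o[cH:1][cH:7][cH:8]1`. Here C5-C3 and C1-C2 break. The bridge with both trifluoromethyl groups leaves as an alkyne, and the oxygen stays in a furan that keeps the cyclopropyl group. I take the other bridge away: `FC(F)(F)[C:2]1=[C:3](C(F)(F)F)[C@:5]2(C3CC3)O[C@H:1]1[CH:7]=[CH:8]2>>FC(F)(F)[c:2]1[c:3](C(F)(F)F)[c:5](C2CC2)o[cH:1]1.[CH:8]#[CH:7]`. Here C5-C8 and C1-C7 break. Acetylene leaves, and the furan keeps the cyclopropyl group and both trifluoromethyl groups. The reactants drawn for the two paths are mirror images, but either enantiomer can take either path.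

What would one expect from these structures? The forecaster reasoned that losing the fluorinated bridge would pair an electron-rich furan with a strongly electron-poor alkyne. It argued that this match would ease the cycloreversion. The forecaster thought that C1-C2 and C5-C3 would be the weaker pair of bonds. The forecaster reasoned that the other path would make an electron-poor furan expel acetylene, a poorly stabilized fragment. It judged that this match would be poor. The forecaster expected that the bridge with the trifluoromethyl groups would leave over the lower barrier, and it guessed a size for the gap.

One convention comes before any energy: barriers are counted from the reactant at its lowest located minimum; unless something else is named they are given in electronic energy, in the gas phase, at ωB97M-V/def2-TZVP//B3LYP-D3(BJ)/def2-SVP. The blind forecast that the loss of more substituted bridge path would have the lower barrier holds: the barrier in electronic energy above the reactant at its lowest located minimum at ωB97M-V/def2-TZVP//B3LYP-D3(BJ)/def2-SVP in the gas phase on the loss of more substituted bridge path, 37.3 kcal/mol, is lower than that on the loss of less substituted bridge path, 40.2 kcal/mol. On the size of the gap, the blind forecast of 6.0 kcal/mol for the gap by which the loss of more substituted bridge path would lie below the other, both barriers taken in electronic energy above the reactant at its lowest located minimum at ωB97M-V/def2-TZVP//B3LYP-D3(BJ)/def2-SVP in the gas phase, came out 3.1 kcal/mol too large.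

Now I walk each path to its saddle point. Bond changes need a yardstick, and I fix it here: by bond order is meant the Wiberg bond order in the IAO basis, at B3LYP-D3(BJ)/def2-SVP. I start with the bonds C5-C3 and C1-C2. The transition state has lengths of 2.33 Å for C5-C3 and 2.06 Å for C1-C2 at the transition state of the loss of more substituted bridge path. In bond order, C5-C3 stands at 70% of its change in bond order, and C1-C2 stands at 56% of its change in bond order. I place this saddle point on its path: the transition state of the loss of more substituted bridge path is late.

Then I turn to the other pair, C5-C8 and C1-C7. There the transition state has lengths of 2.17 Å for C5-C8 and 2.09 Å for C1-C7 at the transition state of the loss of less substituted bridge path. In bond order, C5-C8 stands at 62% of its change in bond order, and C1-C7 stands at 57% of its change in bond order. For the two bonds side by side, at the transition state of the loss of less substituted bridge path, C5-C8 and C1-C7 are about equally far along. The position on the path comes next: the transition state of the loss of less substituted bridge path is central.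

Now I set the two barriers against each other from the common zero. The barrier in electronic energy above the reactant at its lowest located minimum at ωB97M-V/def2-TZVP//B3LYP-D3(BJ)/def2-SVP in the gas phase of the loss of less substituted bridge path lies 2.9 kcal/mol above that of the loss of more substituted bridge path. I commit to the verdict: the loss of more substituted bridge path is favoured over the loss of less substituted bridge path, of the paths computed.

What of the two product sides? The reaction energy in electronic energy between the separate, relaxed molecules of the two sides at ωB97M-V/def2-TZVP//B3LYP-D3(BJ)/def2-SVP in the gas phase on the loss of more substituted bridge path, 27.0 kcal/mol, is higher than that on the loss of less substituted bridge path, 14.7 kcal/mol.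

One last check concerns the level of the geometries. The barrier in electronic energy above the reactant at its lowest located minimum at B3LYP-D3(BJ)/def2-SVP in the gas phase on the loss of more substituted bridge path, 31.1 kcal/mol, is lower than that on the loss of less substituted bridge path, 35.4 kcal/mol.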